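What could the forecaster see? It had the structures on both sides, the bonds that change, the level and the medium, and it had none of the calculation's numbers. The step as drawn is `Br/[CH:8]=[CH:7]/[CH:6]=[CH2:1].N#C[C:4](C#N)=[CH2:9]>>N#C[C:4]1(C#N)[CH2:1][CH:6]=[CH:7][C@H:8](Br)[CH2:9]1`. As drawn, from left to right, this step is a Diels-Alder reaction. Partner A is `[CH2:1]=[CH:6]/[CH:7]=[CH:8]/Br`, which bears C1, C6, C7 and C8, and partner B is `[CH2:9]=[C:4](C#N)C#N`, which bears C4 and C9. Reading the drawing, C1 and C8 are the two ends of the four-carbon chain, and C4 and C9 are the two carbons of the alkene. C1-C4 and C8-C9 are the new bonds, and a six-membered ring closes. The two cyano groups stay on C4 and the bromine stays on C8. C6-C7 rises to a double bond, and C1-C6, C7-C8 and C4-C9 drop to single bonds.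

What can be argued from that alone? The forecaster reasoned that the two cyano groups on C4 would make C9 the strongly electrophilic end of partner B. It reasoned that the bond to C9 would run well ahead of the bond to C4. The forecaster judged that the bromine on C8 would neither strongly help nor strongly hinder. It expected the polarization of partner A to align imperfectly with that of partner B, and it thought this would slow the path somewhat. It thought the reactivity of partner B would hold the barrier down, while the cost of bringing two molecules together and of turning partner A into its cisoid form would add to it. From these costs the forecaster inferred a figure for the free energy barrier. It expected an early transition state, with long forming bonds and a geometry still close to the separated molecules. It expected C8-C9 to be the short forming bond and C1-C4 the stretched one.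

Now the calculation. Is there one saddle point between the two sides? The optimised structure has a single imaginary frequency of 490i cm-1, and the path runs in one stage.

What does reaching it cost? The terms have to be fixed before any answer: unless the sentence names something else, read every energy as free energy (low modes after Grimme, 1 atm) at ωB97M-V/def2-TZVP on geometries from B3LYP-D3(BJ)/def2-SVP in the gas phase and every barrier as measured from the separated molecules. What does bending each partner into that structure take? In the calculation, the electronic distortion energy of partner A at B3LYP-D3(BJ)/def2-SVP in the gas phase, 19.1 kcal/mol, is larger than that of partner B, 10.7 kcal/mol. Against that stands an electronic interaction energy of -20.4 kcal/mol between the two distorted partners at the transition state at B3LYP-D3(BJ)/def2-SVP in the gas phase. In electronic terms the climb comes out as a barrier of 9.3 kcal/mol in electronic energy above the separated molecules at B3LYP-D3(BJ)/def2-SVP in the gas phase. Does a surrounding medium move that electronic height? The barrier, counted from the separated molecules, falls by 1.8 kcal/mol on the way from the gas phase into the SMD (solvation model based on density) continuum model of acetonitrile, at B3LYP-D3(BJ)/def2-SVP, in electronic energy. The barrier, counted from the separated molecules, moves by 0.5 kcal/mol on the way from the gas phase into the SMD (solvation model based on density) continuum model of toluene, at B3LYP-D3(BJ)/def2-SVP, in electronic energy: the two values count as about the same. What about the far side of the step? The step as a whole carries a reaction energy of -28.3 kcal/mol in free energy (low modes after Grimme, 1 atm) between the separate, relaxed molecules of the two sides at ωB97M-V/def2-TZVP//B3LYP-D3(BJ)/def2-SVP in the gas phase. And how does the free energy of activation depend on functional and basis set? One set of structures, the saddle point and the minima on both sides as optimised at B3LYP-D3(BJ)/def2-SVP, gives a barrier in free energy (low modes after Grimme, 1 atm) above the separated molecules in the gas phase of 24.2 kcal/mol at B3LYP-D3(BJ)/def2-SVP, 23.5 kcal/mol at B3LYP-D3(BJ)/6-31G(d), 27.2 kcal/mol at B3LYP-D3(BJ)/def2-TZVP, 29.8 kcal/mol at M06-2X/def2-TZVP and 30.5 kcal/mol at ωB97M-V/def2-TZVP. The blind forecast of 23.0 kcal/mol for the barrier in free energy (low modes after Grimme, 1 atm) above the separated molecules at ωB97M-V/def2-TZVP//B3LYP-D3(BJ)/def2-SVP in the gas phase proved 7.5 kcal/mol too low.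

Which distances separate the reacting carbons? Take the bond to C9: the structure has a C8-C9 distance of 2.04 Å at the transition state. The forecast of 2.15 Å for C8-C9 proved 0.11 Å too long, which counts as a hit. For the bond to C4 the structure has a C1-C4 distance of 2.53 Å. The forecast of 2.78 Å for C1-C4 proved 0.25 Å too long.

Distances alone leave open how far each bond has come, and that needs a measure of its own: charges are IAO charges and bond orders are Wiberg bond orders in the IAO basis, at B3LYP-D3(BJ)/def2-SVP. By that measure the saddle point has C8-C9 with a bond order of 0.48 at the transition state and C1-C4 with a bond order of 0.22. Within the chain of partner A stand C6-C7 with a bond order of 1.36, C1-C6 with a bond order of 1.57 and C7-C8 with a bond order of 1.40. The old alkene bond of partner B shows C4-C9 with a bond order of 1.35. As a share of the whole path, C8-C9 stands at 48% of its change in bond order, and C1-C4 stands at 23% of its change in bond order. The two forming bonds have made 35% of their change in bond order on average. The blind forecast that the transition state would be early holds: the transition state is early.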